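Let us look at the groups around the reacting atoms in `Oc1cc[c:8]c(c1/N=N/c1ccc(cc1)C(/C=C/c1ccc(Cl)cc1Cl)=O)OC[CH:2]=[CH2:4]>>c1cc(/C=C/C(c2ccc(cc2)/N=N/c2c3OC[C@H:2]([c:8]3ccc2O)[CH2:4])=O)c(Cl)cc1Cl`. C8 is a carbon of the ring with the hydroxy group, and it carries the unpaired electron and no hydrogen. One neighbour of C8 bears the ether oxygen of the allyl group, and the next ring carbon along bears the azo group. The ether oxygen is linked through one methylene to C2, the internal alkene carbon, and C4 is the terminal methylene end of that alkene.

One new bond is needed: C2-C8 forms. C4-C2 drops to a single bond. In the product C4 is a methylene end with the unpaired electron, attached to the new ring. What happens here is a closure of a five-membered ring by an aryl radical onto an allyl group.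

What would one expect from these structures? The forecaster reasoned that an aryl radical with its electron in an in-plane orbital would be very reactive. It reasoned that the new carbon-carbon bond should be much stronger than the alkene pi bond lost. The forecaster expected a strongly exothermic step and an early transition state with a long forming bond. It expected the cost to come mainly from rotating the allyl chain into position. The forecaster reasoned that the azo group and the phenol should have little effect on the barrier.

Now the transition state: how far apart are the two carbons? The computed structure has C2-C8 at 2.35 Å at the saddle point, beside C4-C2 measuring 1.34 Å at the saddle point. The guess of 2.30 Å for C2-C8 proved 0.05 Å too short. For comparison, the reactant shows C4-C2 at 1.32 Å at the reactant end. The product shows C4-C2 of length 1.48 Å at the end of the path and C2-C8 at 1.52 Å in the path's last minimum.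

How high is the barrier? The measure is gas-phase electronic energy, from the minimum on the reactant side. The source of the coordinates and energies is OrbMol v2, a neural network potential. For this closure the computation finds a barrier of 2.1 kcal/mol. The blind forecast of 6.0 kcal/mol for the barrier proved 3.9 kcal/mol too high. For the step as a whole we have a reaction energy of -35.6 kcal/mol, between the minima at either end. The barrier comes from a single starting conformer. The potential imitates ωB97M-V in def2-TZVPD.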